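Two bonds are at stake in `CC[B:9](CC)[C@@H:3]1[CH:7]=[CH:4][CH:1]=[C:2]1Br>>CC[B:9](CC)[C:2]1(Br)[CH:3]=[CH:7][CH:4]=[CH:1]1`: B9-C2 forms and B9-C3 breaks. The boron atom, carrying its two ethyl groups, starts on C3, the ring carbon that also bears a hydrogen, and ends on C2, the neighbouring ring carbon that bears the bromine. The ring has five carbon atoms on both sides of the arrow, and its two double bonds stand in new places in the product. C3-C7 rises to a double bond and C1-C4 rises to a double bond, while C2-C1 drops to a single bond and C4-C7 drops to a single bond. C2 ends up holding both boron and bromine, and C3 keeps its hydrogen. The step drawn here, read from left to right, is a [1,5]-sigmatropic shift of a boryl group around a cyclopentadiene ring.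

The saddle point and the minima on both sides were optimised at B3LYP-D3(BJ)/def2-SVP, and every other level named below is a single point on those geometries. How high is the barrier that separates the two positions of boron on the ring? What reaction energy lies between the two ends of the step? And how far do these two numbers differ from one level to the next?

For the energies, here the level is B3LYP-D3(BJ)/def2-SVP in the gas phase, energies are told in electronic energy and a barrier is measured from the reactant at its lowest located minimum, save where something else is named. For the passage of boron from C3 to C2, the calculation gives a 9.7 kcal/mol barrier at B3LYP-D3(BJ)/def2-SVP in the gas phase, in electronic energy, above the reactant at its lowest located minimum. Between the two ends of the step stands a 3.4 kcal/mol reaction energy at B3LYP-D3(BJ)/def2-SVP in the gas phase, in electronic energy, between the reactant and the product, each at its lowest located minimum.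

The first single point keeps the name of the functional and takes up another basis set. The saddle point then comes out with a 9.6 kcal/mol barrier at B3LYP-D3(BJ)/6-31G(d)//B3LYP-D3(BJ)/def2-SVP in the gas phase, in electronic energy, above the reactant at its lowest located minimum. The two ends of the step are separated by a 2.6 kcal/mol reaction energy at B3LYP-D3(BJ)/6-31G(d)//B3LYP-D3(BJ)/def2-SVP in the gas phase, in electronic energy, between the reactant and the product, each at its lowest located minimum. Set against B3LYP-D3(BJ)/def2-SVP, B3LYP-D3(BJ)/6-31G(d)//B3LYP-D3(BJ)/def2-SVP moves the barrier, counted from the reactant at its lowest located minimum, by 0.1 kcal/mol: the two values count as about the same; both barriers are in electronic energy in the gas phase.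

The next single point stays with that basis set, under a shorter name for the functional. Its result for the saddle point is a 10.7 kcal/mol barrier at B3LYP/6-31G(d)//B3LYP-D3(BJ)/def2-SVP in the gas phase, in electronic energy, above the reactant at its lowest located minimum. For the two ends it yields a 3.4 kcal/mol reaction energy at B3LYP/6-31G(d)//B3LYP-D3(BJ)/def2-SVP in the gas phase, in electronic energy, between the reactant and the product, each at its lowest located minimum. Set against B3LYP-D3(BJ)/def2-SVP, B3LYP/6-31G(d)//B3LYP-D3(BJ)/def2-SVP moves the barrier, counted from the reactant at its lowest located minimum, by 1.0 kcal/mol: the two values count as about the same; both barriers are in electronic energy in the gas phase.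

What does a different functional give on the same basis set? The saddle point now stands at a 7.5 kcal/mol barrier at M06-2X/6-31G(d)//B3LYP-D3(BJ)/def2-SVP in the gas phase, in electronic energy, above the reactant at its lowest located minimum. The ends of the step are separated by a 3.2 kcal/mol reaction energy at M06-2X/6-31G(d)//B3LYP-D3(BJ)/def2-SVP in the gas phase, in electronic energy, between the reactant and the product, each at its lowest located minimum. Set against B3LYP-D3(BJ)/def2-SVP, M06-2X/6-31G(d)//B3LYP-D3(BJ)/def2-SVP lowers the barrier, counted from the reactant at its lowest located minimum, by 2.2 kcal/mol; both barriers are in electronic energy in the gas phase.

The last level in the series differs in both parts of its name, functional and basis set. Here the saddle point comes out with an 8.8 kcal/mol barrier at ωB97M-V/def2-TZVP//B3LYP-D3(BJ)/def2-SVP in the gas phase, in electronic energy, above the reactant at its lowest located minimum. Between the two ends stands a 3.2 kcal/mol reaction energy at ωB97M-V/def2-TZVP//B3LYP-D3(BJ)/def2-SVP in the gas phase, in electronic energy, between the reactant and the product, each at its lowest located minimum. Set against B3LYP-D3(BJ)/def2-SVP, ωB97M-V/def2-TZVP//B3LYP-D3(BJ)/def2-SVP moves the barrier, counted from the reactant at its lowest located minimum, by 0.9 kcal/mol: the two values count as about the same; both barriers are in electronic energy in the gas phase.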